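The forecaster saw the structures and the bonds that change, and it saw no number of the calculation. The reaction as drawn is `CC(=O)[N-:4]/[N+:3](C)=[N:9]/C.C/[CH:6]=[CH:5]/[N+](=O)[O-]>>CC(=O)[N:4]1[N:3](C)[N:9](C)[C@@H:6](C)[C@@H:5]1[N+](=O)[O-]`. As drawn, from left to right, this step is a 1,3-dipolar cycloaddition of an azimine to an alkene. Partner A is `C/[N:9]=[N+:3](\C)[N-:4]C(C)=O`, which bears N3, N4 and N9, and partner B is `C/[CH:6]=[CH:5]/[N+](=O)[O-]`, which bears C5 and C6.

The drawing alone gives a good deal. In partner A the three nitrogens run in a chain from N4 through N3 to N9. N4 carries the formal negative charge and an acetyl group, N3 carries the formal positive charge and a methyl group, and N9 carries a methyl group. In partner B, C5 bears the nitro group and C6 bears a methyl group. Two bonds form, N9-C6 and N4-C5, and they close a ring of five atoms. As drawn, N9-N3 drops to a single bond, and C6-C5 drops to a single bond as well.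

The forecaster reasoned that the nitro group would leave the alkene strongly electron-poor and that partner A would act as the donor. It reasoned that the acetyl group would drain density from N4, whereas N9 would keep an ordinary lone pair. The forecaster expected N9 to meet C6 as the most electron-poor carbon, and it expected N4 to close onto C5 with a clear lag. Both distances should stay long at the saddle point, and the one to C5 should be very long. The forecaster mistook partner A, which is neutral overall, for an anion, and it argued that an anionic partner facing a strongly accepting one would begin to interact at long range, and that this should ease the climb. The forecaster concluded that the transition state would lie early with bond formation incomplete.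

The geometry comes first. The optimised structure has an N9-C6 distance of 1.85 Å at the transition state, and the forecast of 2.10 Å for N9-C6 came out 0.25 Å too long. At C5 the same structure has an N4-C5 distance of 2.41 Å. The forecast of 2.45 Å for N4-C5 came out 0.04 Å too long, which counts as a hit. The ring of the product carries an N9-C6 distance of 1.46 Å at the product end of the path and an N4-C5 distance of 1.42 Å.

From here on, by bond order is meant the Wiberg bond order in the IAO basis, by charge the IAO charge, at B3LYP-D3(BJ)/def2-SVP. How far have the two new bonds come at the saddle point? The computed structure has an N9-C6 bond order of 0.53 at the transition state and an N4-C5 bond order of 0.17. Inside the partners it has an N9-N3 bond order of 1.27, an N3-N4 bond order of 1.37 and a C6-C5 bond order of 1.33. N9-C6 stands at 52% of its change in bond order, and N4-C5 stands at 15% of its change in bond order. The two forming bonds have made 34% of their change in bond order on average. The blind forecast that the transition state would be early holds: the saddle point is early. On the sequence, along the path N9-C6 changes before N4-C5, and along the path the bonds change in one stage.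

The frontier orbitals and the charges of the partners are the next matter. The gap from the HOMO of partner A to the LUMO of partner B at B3LYP-D3(BJ)/def2-SVP, 4.0 eV, is smaller than the gap from the HOMO of partner B to the LUMO of partner A at B3LYP-D3(BJ)/def2-SVP, 5.9 eV. Between the two molecules, partner A has given up 0.18 e of charge at the transition state, and partner B has taken up 0.18 e of charge at the transition state.

The energies remain, and for them energies are given in electronic energy at ωB97M-V/def2-TZVP//B3LYP-D3(BJ)/def2-SVP in the gas phase, unless something else is named, and a barrier is counted from the separated molecules. The electronic distortion energy of partner B at B3LYP-D3(BJ)/def2-SVP in the gas phase, 15.6 kcal/mol, is larger than that of partner A, 5.1 kcal/mol. Against that cost stands an electronic interaction energy of -24.6 kcal/mol between the two distorted partners at the transition state at B3LYP-D3(BJ)/def2-SVP in the gas phase. Over the whole step the calculation gives a -47.8 kcal/mol reaction energy in electronic energy between the separate, relaxed molecules of the two sides at ωB97M-V/def2-TZVP//B3LYP-D3(BJ)/def2-SVP in the gas phase. For the climb itself, a second functional yields a barrier in electronic energy above the separated molecules at ωB97X-D/6-311+G(d,p)//B3LYP-D3(BJ)/def2-SVP in the gas phase that comes to 3.1 kcal/mol. The reference value is a barrier in electronic energy above the separated molecules at ωB97M-V/def2-TZVP//B3LYP-D3(BJ)/def2-SVP in the gas phase that comes to 5.2 kcal/mol. The blind forecast of 13.0 kcal/mol for the barrier in electronic energy above the separated molecules at ωB97M-V/def2-TZVP//B3LYP-D3(BJ)/def2-SVP in the gas phase came out 7.8 kcal/mol too high.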